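`Clc1ccccc1[C:2]#[N+:8][O-:1].C1CC1[C:5]#[CH:4]`

Five atoms make up the ring of reacting atoms at the saddle point of this step, C2, N8, O1, C4 and C5, and the reaction as drawn is `Clc1ccccc1[C:2]#[N+:8][O-:1].C1CC1[C:5]#[CH:4]>>Clc1ccccc1-[c:2]1[n:8][o:1][cH:4][c:5]1C1CC1`. As drawn, from left to right, this step is a 1,3-dipolar cycloaddition of a nitrile oxide to an alkyne.

I plan syntheses, so I start with what is on the page. The left-hand molecule, `[O-:1][N+:8]#[C:2]c1ccccc1Cl`, has the chlorophenyl ring on C2, C2 is triply bonded to N8, and N8 carries the positive formal charge and O1 the negative one. The right-hand molecule, `[CH:4]#[C:5]C1CC1`, has a triple bond between C5 and C4, with the cyclopropyl ring on C5 and a hydrogen on C4. Two bonds form: C2-C5 closes one side of the ring and O1-C4 closes the other. The product, `Clc1ccccc1-[c:2]1[n:8][o:1][cH:4][c:5]1C1CC1`, has the chlorophenyl ring on C2, the cyclopropyl ring on C5, and N8 and O1 bonded to each other inside a five-membered ring.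

How high is the barrier? How much energy does the step release? How far do those numbers differ from level to level?

The saddle point and the minima on both sides were optimised at B3LYP-D3(BJ)/def2-SVP. Every other level here is a single-point energy on those same structures, with nothing reoptimised. For what comes next, unless the sentence names something else, read every energy as electronic energy at B3LYP-D3(BJ)/def2-SVP in the gas phase and every barrier as measured from the separated molecules.

I begin with the level that produced the structures. The saddle point comes out with a barrier of 11.2 kcal/mol at B3LYP-D3(BJ)/def2-SVP in the gas phase, in electronic energy, above the separated molecules. For the step as a whole, the calculation gives a reaction energy of -77.8 kcal/mol at B3LYP-D3(BJ)/def2-SVP in the gas phase, in electronic energy, between the separate, relaxed molecules of the two sides.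

Next I swap the basis set and keep the functional. The saddle point now carries a barrier of 9.8 kcal/mol at B3LYP-D3(BJ)/6-31G(d)//B3LYP-D3(BJ)/def2-SVP in the gas phase, in electronic energy, above the separated molecules. The step as a whole comes with a reaction energy of -81.5 kcal/mol at B3LYP-D3(BJ)/6-31G(d)//B3LYP-D3(BJ)/def2-SVP in the gas phase, in electronic energy, between the separate, relaxed molecules of the two sides. With B3LYP-D3(BJ)/def2-SVP as the reference, B3LYP-D3(BJ)/6-31G(d)//B3LYP-D3(BJ)/def2-SVP gives a barrier, counted from the separated molecules, that is 1.4 kcal/mol lower, in electronic energy in the gas phase.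

Then I return to the original basis set and swap the functional. Here the saddle point carries a barrier of 14.7 kcal/mol at ωB97X-D/def2-SVP//B3LYP-D3(BJ)/def2-SVP in the gas phase, in electronic energy, above the separated molecules. For the whole step, the figure is a reaction energy of -85.0 kcal/mol at ωB97X-D/def2-SVP//B3LYP-D3(BJ)/def2-SVP in the gas phase, in electronic energy, between the separate, relaxed molecules of the two sides. With B3LYP-D3(BJ)/def2-SVP as the reference, ωB97X-D/def2-SVP//B3LYP-D3(BJ)/def2-SVP gives a barrier, counted from the separated molecules, that is 3.5 kcal/mol higher, in electronic energy in the gas phase.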